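`CS[C:2]1=[C:1](C)[C@@H:3]2[C:7](=O)[O:9][C@H:6]1[C:8](C(F)(F)F)=[CH:5]2`

On the drawing, the reactant carries a methylthio group on C2 and a methyl group on C1, and the step as drawn is `CS[C:2]1=[C:1](C)[C@@H:3]2[C:7](=O)[O:9][C@H:6]1[C:8](C(F)(F)F)=[CH:5]2>>O=[C:7]=[O:9].CS[c:2]1[cH:6][c:8](C(F)(F)F)[cH:5][cH:3][c:1]1C`. C1 and C2 share a double bond. The trifluoromethyl group sits on C8, which shares a double bond with C5. C6 stands between C2 and C8 and carries the ring oxygen O9. C3 stands between C1 and C5 and carries the carbonyl carbon C7. C7 and O9 are bonded to each other and form the bridge across the carbon ring. The step drawn here, read from left to right, is a retro-Diels-Alder loss of carbon dioxide from the bicyclic adduct of a 2-pyrone and an alkyne. C3-C7 and C6-O9 break, and C7 and O9 leave as carbon dioxide. What stays behind is a benzene ring with the methylthio, methyl and trifluoromethyl groups on it.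

From the structures one would expect both bridge bonds to break through a single transition state, so the path should run in one stage. The forecaster reasoned that the new benzene ring and the departing carbon dioxide would give an enormous driving force, and that the transition state should sit early. The forecaster judged C6-O9 the weaker bridge bond. It reasoned that C6 would take on positive character beside the sulfur-bearing C2, so C6-O9 should run ahead of C3-C7. The forecaster inferred a figure for the barrier from the sulfur's help and the driving force combined.

Now to the calculation: the level is B3LYP-D3(BJ)/def2-SVP in the gas phase and the energies are given in electronic energy, unless something else is named; a barrier is counted from the minimum at the reactant end of the path. Bond orders are Wiberg bond orders in the IAO basis. Look at the two bridge bonds, C3-C7 and C6-O9: at 3% of the stretch of the path in which the bonds change the electronic energy at B3LYP-D3(BJ)/def2-SVP in the gas phase is 5.5 kcal/mol above the minimum at the reactant end of the path, with C3-C7 at 1.57 Å (bond order 0.87), C6-O9 at 1.58 Å (0.82).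

Where does the transition state lie? The transition state lies at 37% of the stretch of the path in which the bonds change. The blind forecast that the transition state would be early does not hold: the two breaking bonds have made 41% of their change in bond order at the transition state, on average: by that measure (under 40% early, over 60% late) it is central; where it lies on the way, in per cent of the stretch, is another measure.

Do the two bridge bonds change together or one after the other? C6-O9 is half changed at 36% of the stretch of the path in which the bonds change, and C3-C7 is half changed at 50% of that stretch. At the transition state, C6-O9 is further along than C3-C7. The blind forecast that C6-O9 would change before C3-C7 along the path has the numbers leaning for it: they put C6-O9 ahead, though not by enough on every measure for a firm call.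

How high is the climb? The calculation finds a 20.7 kcal/mol barrier in electronic energy above the minimum at the reactant end of the path at ωB97M-V/def2-TZVP//B3LYP-D3(BJ)/def2-SVP in the gas phase. Beside it stands a 16.5 kcal/mol barrier in electronic energy above the minimum at the reactant end of the path at B3LYP-D3(BJ)/def2-SVP in the gas phase. The blind forecast of 26.0 kcal/mol for the barrier in electronic energy above the minimum at the reactant end of the path at B3LYP-D3(BJ)/def2-SVP in the gas phase came out 9.5 kcal/mol too high. On the shape of the path, the blind forecast that the path would run in one stage holds: the path runs in one stage.

The same two bonds, C3-C7 and C6-O9, come next: at 76% of the stretch of the path in which the bonds change the electronic energy at B3LYP-D3(BJ)/def2-SVP in the gas phase is 3.9 kcal/mol below the minimum at the reactant end of the path, with C3-C7 at 2.15 Å (bond order 0.19), C6-O9 at 2.22 Å (0.07). At 76% of that stretch the path is not yet at its end: the energy there lies 47.8 kcal/mol above the minimum at the product end of the path. The whole step comes with a reaction energy in electronic energy between the minima at the two ends of the path at B3LYP-D3(BJ)/def2-SVP in the gas phase that comes to -51.7 kcal/mol.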